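`C[C:6](=[O:1])/[CH:5]=[CH:4]/Cl.C[C:9](C)=[CH:8]c1ccco1`

In the first molecule, C4 carries the chlorine and C6 carries a methyl group and is double-bonded to O1, with C5 between them. In the second molecule, C9 carries two methyl groups and C8 carries a furyl ring. The step as drawn is `C[C:6](=[O:1])/[CH:5]=[CH:4]/Cl.C[C:9](C)=[CH:8]c1ccco1>>C[C:6]1=[CH:5][C@H:4](Cl)[C:9](C)(C)[C@@H:8](c2ccco2)[O:1]1`.

As drawn, from left to right, this step is a hetero-Diels-Alder reaction of a heterodiene with an alkene.

C4-C9 and O1-C8 form, and the product holds a six-membered ring that contains O1. In the same step C5-C6 rises to a double bond, while C4-C5, C6-O1 and C9-C8 each drop to a single bond.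

From the structures alone, the forecaster reasoned that the chlorine would make the ketone partner electron-poor, and it reasoned that the furyl ring and the two methyl groups would make the alkene electron-rich. The forecaster expected a good polarity match between the two molecules. The forecaster thought the groups on C9 and C4 would resist the new C4-C9 bond, and it reasoned that lost conjugation in both molecules would cost energy. The forecaster inferred a value for the barrier from these points. For the reaction energy, the forecaster reasoned that two pi bonds would become two sigma bonds, one of them to oxygen, and it expected the new ring to release energy. The forecaster thought the quaternary carbon next to the chlorinated and furyl-bearing carbons would give some of that back, and it thought the lost ketone conjugation would do the same.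

One convention frames the figures: unless something else is named, barriers are counted from the separated molecules and given in electronic energy, in the gas phase, at ωB97M-V/def2-TZVP//B3LYP-D3(BJ)/def2-SVP. On that footing the calculation finds a barrier that comes to 26.8 kcal/mol above the separated molecules, in electronic energy at ωB97M-V/def2-TZVP//B3LYP-D3(BJ)/def2-SVP in the gas phase.

The blind forecast of 20.0 kcal/mol for the barrier in electronic energy above the separated molecules at ωB97M-V/def2-TZVP//B3LYP-D3(BJ)/def2-SVP in the gas phase turned out 6.8 kcal/mol too low.

The first correction yields a barrier that comes to 28.2 kcal/mol above the separated molecules, in electronic energy with zero-point energy at ωB97M-V/def2-TZVP//B3LYP-D3(BJ)/def2-SVP in the gas phase. Next comes a barrier that comes to 27.4 kcal/mol above the separated molecules, in enthalpy at ωB97M-V/def2-TZVP//B3LYP-D3(BJ)/def2-SVP in the gas phase. The thermal treatment then brings a barrier that comes to 42.5 kcal/mol above the separated molecules, in free energy (harmonic, 1 atm) at ωB97M-V/def2-TZVP//B3LYP-D3(BJ)/def2-SVP in the gas phase. Attention to the low modes gives a barrier that comes to 43.1 kcal/mol above the separated molecules, in free energy (low modes after Grimme, 1 atm) at ωB97M-V/def2-TZVP//B3LYP-D3(BJ)/def2-SVP in the gas phase.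

The standard state of a free energy names the reference concentration of each species, and for dissolved species that reference is a fixed molar concentration. The harmonic treatment on that reference gives a barrier that comes to 40.6 kcal/mol above the separated molecules, in free energy (harmonic, 1 M) at ωB97M-V/def2-TZVP//B3LYP-D3(BJ)/def2-SVP in the gas phase. The low-mode treatment on that reference gives a barrier that comes to 41.2 kcal/mol above the separated molecules, in free energy (low modes after Grimme, 1 M) at ωB97M-V/def2-TZVP//B3LYP-D3(BJ)/def2-SVP in the gas phase.

The step ends with a reaction energy of -16.3 kcal/mol between the minima at the two ends of the path, in electronic energy at B3LYP-D3(BJ)/def2-SVP in the gas phase. The calculation also reports a reaction energy of -21.9 kcal/mol between the minima at the two ends of the path, in electronic energy at ωB97M-V/def2-TZVP//B3LYP-D3(BJ)/def2-SVP in the gas phase. It further holds a reaction energy of -29.2 kcal/mol between the separate, relaxed molecules of the two sides, in electronic energy at ωB97M-V/def2-TZVP//B3LYP-D3(BJ)/def2-SVP in the gas phase.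

The blind forecast of -25.0 kcal/mol for the reaction energy in electronic energy between the separate, relaxed molecules of the two sides at ωB97M-V/def2-TZVP//B3LYP-D3(BJ)/def2-SVP in the gas phase turned out 4.2 kcal/mol too high.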